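How high is the barrier for this step, `C/[N:5]=[CH:4]/[CH:3]=[C:9](/C1CCC1)[CH3:6]>>C[NH:5]/[CH:4]=[CH:3]\[C:9](C1CCC1)=[CH2:6]`, and how much does that number depend on the level of theory?

Let us begin with the bonds named by their labels: the H6-N5 bond forms and the H6-C6 bond breaks. The chain runs from C6 through C9, C3 and C4 to N5, so H6 leaves one end of it and arrives at the other. Now read along that chain in the two drawings. C6-C9 rises to a double bond, and C3-C4 rises to a double bond. C9-C3 drops to a single bond, and C4-N5 drops to a single bond. The four-membered carbon ring on C9 and the methyl group on N5 are drawn alike on both sides.

The step drawn here, read from left to right, is a [1,5] sigmatropic shift of hydrogen from a methyl group, cis to the imine carbon and facing the lone pair of nitrogen, to the nitrogen of a 1-azadiene, giving a dienamine.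

The structures of the saddle point and of the minima on both sides were optimised at B3LYP-D3(BJ)/def2-SVP. That leaves three open questions. How high is the barrier at the level of those structures? What is the energy of the product relative to the reactant? And how far do these numbers differ at other levels?

The setting, unless another is named: electronic energy, B3LYP-D3(BJ)/def2-SVP, the gas phase, with a barrier measured from the reactant at its lowest located minimum. For the passage of H6 from C6 to N5, the calculation arrives at a 25.8 kcal/mol barrier at B3LYP-D3(BJ)/def2-SVP in the gas phase, in electronic energy, above the reactant at its lowest located minimum. The two ends of the step are separated by a 3.4 kcal/mol reaction energy at B3LYP-D3(BJ)/def2-SVP in the gas phase, in electronic energy, between the reactant and the product, each at its lowest located minimum.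

Now we keep those structures and change the level. Two further levels are available here, and we take them one after the other.

We start with M06-2X/6-31G(d). For the same saddle point, this calculation has a 30.8 kcal/mol barrier at M06-2X/6-31G(d)//B3LYP-D3(BJ)/def2-SVP in the gas phase, in electronic energy, above the reactant at its lowest located minimum. Its value for the two ends of the step is a 6.4 kcal/mol reaction energy at M06-2X/6-31G(d)//B3LYP-D3(BJ)/def2-SVP in the gas phase, in electronic energy, between the reactant and the product, each at its lowest located minimum. Set beside the barrier we began with, going from B3LYP-D3(BJ)/def2-SVP to M06-2X/6-31G(d)//B3LYP-D3(BJ)/def2-SVP, in electronic energy in the gas phase, raises the barrier, counted from the reactant at its lowest located minimum, by 5.0 kcal/mol.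

Then comes ωB97X-D/def2-SVP. Here the saddle point stands at a 27.3 kcal/mol barrier at ωB97X-D/def2-SVP//B3LYP-D3(BJ)/def2-SVP in the gas phase, in electronic energy, above the reactant at its lowest located minimum. The two ends of the step are separated by a 3.1 kcal/mol reaction energy at ωB97X-D/def2-SVP//B3LYP-D3(BJ)/def2-SVP in the gas phase, in electronic energy, between the reactant and the product, each at its lowest located minimum. Against the starting level, going from B3LYP-D3(BJ)/def2-SVP to ωB97X-D/def2-SVP//B3LYP-D3(BJ)/def2-SVP, in electronic energy in the gas phase, raises the barrier, counted from the reactant at its lowest located minimum, by 1.5 kcal/mol.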